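`FC(F)(F)[C:5]#[N+:3][O-:8].C/[CH:6]=[N:1]/C`

Take the bonds to be made and broken at C5, N1, O8 and C6 in this reaction: `FC(F)(F)[C:5]#[N+:3][O-:8].C/[CH:6]=[N:1]/C>>C[C@@H:6]1[O:8][N:3]=[C:5](C(F)(F)F)[N:1]1C`.

The step drawn here, read from left to right, is a 1,3-dipolar cycloaddition of a nitrile oxide to an imine.

What are you looking at on the left? The nitrile oxide has C5 triply bonded to N3 and N3 singly bonded to O8, with a positive formal charge on N3 and a negative one on O8. C5 also bears a trifluoromethyl group. The imine has a double bond between N1 and C6; N1 bears a methyl group, and C6 bears a methyl group and a hydrogen.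

And on the right? You see one molecule, a neutral five-membered ring of O8, N3, C5, N1 and C6.

Which bonds are new? C5-N1 forms, joining the nitrile carbon to the imine nitrogen, and O8-C6 forms, joining the oxygen to the imine carbon. Does any bond break outright? None does. C5-N3 drops to a double bond, and N1-C6 drops to a single bond. The formal charges on N3 and O8 are absent from the product. C6 now bears four different groups, and the product is drawn as one enantiomer.

Both levels are run on one set of geometries, from B3LYP-D3(BJ)/def2-SVP; the energies are electronic, in the gas phase; each reaction energy is taken between the separate, relaxed molecules of the two sides.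

This step's reaction energy is -45.6 kcal/mol at B3LYP-D3(BJ)/def2-SVP and -40.1 kcal/mol at B3LYP-D3(BJ)/def2-TZVP; that is a shift of +5.5 kcal/mol.

Among the 74 steps counted for this class, the shift has a median of +5.4 kcal/mol, eight of ten from +4.2 kcal/mol to +6.8 kcal/mol; among those counted, this step lies inside that span.

Given a further step of the class, the reaction energy at B3LYP-D3(BJ)/def2-TZVP is estimated as the one at B3LYP-D3(BJ)/def2-SVP plus 5.4 kcal/mol, allowing 1.4 kcal/mol, as far as that span reaches from the median; it is the shift's spread that the margin measures: how near either level comes to the true value is another matter.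

For this step the rule yields -45.6 kcal/mol plus 5.4 kcal/mol, that is -40.2 kcal/mol, where B3LYP-D3(BJ)/def2-TZVP gives -40.1 kcal/mol; 0.1 kcal/mol apart, inside the margin. B3LYP-D3(BJ)/def2-TZVP puts this step's reaction energy too high: on the same geometries ωB97M-V/def2-TZVP gives -50.9 kcal/mol.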